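`[CH3:6][CH3:1].N[C:9](N)=[N:8]O`

Which bonds have to be made and which broken among H6, H1, C6, C1, C9 and N8? Read them off the reaction as you see it drawn: `[CH3:6][CH3:1].N[C:9](N)=[N:8]O>>[CH2:6]=[CH2:1].N[CH:9](N)[NH:8]O`. The steps of one class all share one pattern of changing bonds between the same elements; in this step a carbon-hydrogen bond forms, a hydrogen-nitrogen bond forms, two carbon-hydrogen bonds break, a carbon-carbon single bond becomes a double bond and a carbon-nitrogen double bond becomes a single bond; the members are steps that start from two molecules, taken from a public data set and computed anew. In the steps of one class the same bonds change and the same ones share an atom; the members have at most 9 non-hydrogen atoms. Now take the molecules one at a time. What do you have on the left? One molecule is ethane, `[CH3:6][CH3:1]`: C1 and C6 are joined by a single bond, and each of these carbons carries three hydrogens. The other is hydroxyguanidine, `N[C:9](N)=[N:8]O`: C9 carries two amino groups and a double bond to N8, and N8 carries a hydroxyl group. Which hydrogens are involved? You need one from each carbon of ethane: H6 on C6 and H1 on C1. C6-H6 breaks, C1-H1 breaks, H6-C9 forms and H1-N8 forms. C1-C6 rises to a double bond, and C9-N8 drops to a single bond. At the saddle point, the reacting atoms C6, C1, H1, N8, C9 and H6 form a ring of six atoms. And what do you have on the right? Ethene, `[CH2:6]=[CH2:1]`, has two hydrogens on each of C1 and C6. In `N[CH:9](N)[NH:8]O`, C9 now bears the former H6 beside its two amino groups, and N8 bears the former H1 beside its hydroxyl group. Geometries from B3LYP-D3(BJ)/def2-SVP; on them electronic energies in the gas phase, barriers from the separated molecules. The barrier of this step: 71.8 kcal/mol at M06-2X/def2-TZVP; 72.4 kcal/mol at ωB97M-V/def2-TZVP; the move, +0.6 kcal/mol. Over 54 steps of the class, computed alike, that change has a median of +1.1 kcal/mol; its middle eight tenths run from +0.3 kcal/mol to +1.8 kcal/mol: this step lies inside that span. For a next step of this class computed alike, add the class's median to its barrier at M06-2X/def2-TZVP and allow 0.8 kcal/mol either way for the barrier at ωB97M-V/def2-TZVP: eight of ten or more of the counted steps lay inside. Left as it stands, this step's 71.8 kcal/mol at M06-2X/def2-TZVP lies 0.6 kcal/mol from its barrier at ωB97M-V/def2-TZVP; once the median is added the distance is 0.5 kcal/mol (the sum: 72.9 kcal/mol): within the allowance. The 54 steps counted include this step.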